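`CC(=O)[CH:8]=[N+:5]=[N-:6].CCC(=O)[C:7](C)=[CH2:1]`

Student: How does this diazo compound add to this alkene, and what does the calculation say about the climb on the way?

Tutor: Two bonds have to be made, C8-C7 and N6-C1, and you can find their atoms in the reaction as drawn, `CC(=O)[CH:8]=[N+:5]=[N-:6].CCC(=O)[C:7](C)=[CH2:1]>>CCC(=O)[C@:7]1(C)[C@@H:8](C(C)=O)[N:5]=[N:6][CH2:1]1`. No atom leaves either molecule, so nothing is broken outright; instead, C8-N5 drops to a single bond and C7-C1 drops to a single bond.

Let us read the atoms one at a time. C8 is the diazo carbon: it holds one hydrogen and an acetyl group, and it is doubly bonded to N5. N5 carries the formal positive charge, and N6, the terminal nitrogen, carries the formal negative charge. On the other molecule, C7 holds a methyl group and a carbonyl group that bears an ethyl group, and C1 is the methylene end of the double bond C7-C1.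

Now join the two as the drawing says. C8 bonds to C7, N6 bonds to C1, and N5 stays between C8 and N6, so C7, C8, N5, N6 and C1 make a ring of five atoms. In the drawn product, N5 and N6 carry no formal charge and are joined by a double bond. C7 and C8 keep their substituents, and each is a stereocentre.

As drawn, from left to right, this step is a 1,3-dipolar cycloaddition of a diazo compound to an alkene.

We need two conventions now. For all that comes, energies are given in electronic energy at B3LYP-D3(BJ)/def2-SVP in the gas phase and a barrier is counted from the complex of the two partners, unless something else is named. For the bonds, the charges are IAO charges and the bond orders are of Wiberg's kind, in the IAO basis.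

Along the path the bonds change in one stage. Where does the transition state lie? The transition state is reached at 46% of the stretch of the path in which the bonds change. How high does it stand? The calculation gives a barrier of 21.2 kcal/mol above the complex of the two partners, in electronic energy at B3LYP-D3(BJ)/def2-SVP in the gas phase. Beside it stands a barrier of 23.9 kcal/mol above the complex of the two partners, in electronic energy at ωB97M-V/def2-TZVP//B3LYP-D3(BJ)/def2-SVP in the gas phase. How far have the two forming bonds come there? The two forming bonds have made 39% of their change in bond order at the transition state, on average: by that measure (under 40% early, over 60% late) it is early; where it lies on the way, in per cent of the stretch, is another measure.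

Turn now to the atoms C8 and C7, and to N6 and C1. Once 50% of the stretch of the path in which the bonds change lies behind, the electronic energy at B3LYP-D3(BJ)/def2-SVP in the gas phase has come to 21.0 kcal/mol above the complex of the two partners; C8-C7 measures 2.28 Å (bond order 0.36), N6-C1 measures 1.98 Å (0.51).

Stay with the same atoms, C8 with C7 and N6 with C1. Once 98% of that stretch lies behind, the energy has come to -7.7 kcal/mol; C8-C7 measures 1.73 Å (bond order 0.85), N6-C1 measures 1.51 Å (0.97).

From the point at 98% of that stretch the energy has 7.2 kcal/mol yet to fall to the minimum at the product end of the path. The step comes out with a reaction energy that comes to -14.9 kcal/mol between the minima at the two ends of the path, in electronic energy at B3LYP-D3(BJ)/def2-SVP in the gas phase. This step's reaction energy is better taken from ωB97M-V/def2-TZVP, which on the same geometries gives -23.3 kcal/mol.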